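The forecaster could see the structures, the bonds that change, the level and the medium, and it could see no number of the calculation. The step as drawn is `CC(=O)N(C)[C:5]1=[CH:7][CH:4]=[CH:3][C@@:1]1(C)[CH:8]=O>>CC(=O)N(C)[C:5]1=[C:1](C)[C@H:3]([CH:8]=O)[CH:4]=[CH:7]1`. As drawn, from left to right, this step is a [1,5]-sigmatropic shift of an acyl group around a cyclopentadiene ring.

The reactant is built on a five-membered carbon ring. In that ring C1 is the saturated carbon, and it bears a methyl group and the formyl carbon C8. The ring double bonds are C5-C7 and C3-C4. C5 bears the nitrogen of an amide group, and that nitrogen also carries a methyl group and an acetyl group. In the drawing C8-C1 breaks and C8-C3 forms, so the formyl group ends up on C3, the ring neighbour of C1. C3 keeps its hydrogen and becomes the new saturated ring carbon, while the methyl group stays on C1, now an alkene carbon. The drawing also shows C1-C5 and C4-C7 each rising to a double bond, and C3-C4 and C7-C5 each dropping to a single bond.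

From this drawing the forecaster reasoned that an acyl group should be a good migrator. It reasoned that the carbonyl pi system could overlap with the diene at the transition state, and that this overlap should delocalise the electrons of the partly broken and partly formed bonds. The forecaster judged that the barrier should sit well under that of a methyl shift. The forecaster argued that the nitrogen lone pair should mildly stabilise the transition state. It also expected relief of the quaternary centre to help. The forecaster inferred a barrier somewhat under that of the same ring without these substituents. The forecaster pictured C8-C1 and C8-C3 as long partial bonds of similar length at the transition state. It thought C8-C1 would be slightly shorter than C8-C3, since the breaking bond should keep some of its original character. The forecaster concluded that the transition state would be essentially symmetric and central.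

The energies come first. Unless something else is named, an energy here is an electronic energy at ωB97M-V/def2-TZVP on geometries from B3LYP-D3(BJ)/def2-SVP in the gas phase, and a barrier is counted from the reactant at its lowest located minimum. The step as a whole has a reaction energy in electronic energy between the separate, relaxed molecules of the two sides at ωB97M-V/def2-TZVP//B3LYP-D3(BJ)/def2-SVP in the gas phase that comes to -1.3 kcal/mol. Next comes the height of the climb. On the geometries optimised at B3LYP-D3(BJ)/def2-SVP, the saddle point's and those of the minima on both sides, the barrier in electronic energy above the reactant at its lowest located minimum in the gas phase comes to 14.5 kcal/mol at B3LYP-D3(BJ)/def2-SVP, 13.9 kcal/mol at M06-2X/def2-TZVP, 11.8 kcal/mol at PBE0-D3(BJ)/def2-SVP, 10.8 kcal/mol at PBE0-D3(BJ)/def2-TZVP and 14.8 kcal/mol at ωB97M-V/def2-TZVP. The blind forecast of 23.0 kcal/mol for the barrier in electronic energy above the reactant at its lowest located minimum at ωB97M-V/def2-TZVP//B3LYP-D3(BJ)/def2-SVP in the gas phase lies 8.2 kcal/mol over the calculated value.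

The saddle point itself has a single imaginary frequency of 455i cm-1. C8-C3 makes up 53% of the stretching of the two forming and breaking bonds in the imaginary mode, and C8-C1 makes up 47% of the stretching of the two forming and breaking bonds in the imaginary mode.

The bond that breaks can be followed from the optimised reactant, which has C8-C1 measuring 1.54 Å at the reactant end of the path. The saddle point has C8-C1 measuring 1.87 Å at the transition state. The forecast of 2.08 Å for C8-C1 is 0.21 Å longer than the calculated value.

The new bond can be traced back from the other side of the path, where the structure has C8-C3 measuring 1.53 Å at the product end of the path. Its counterpart at the saddle point is C8-C3 measuring 1.87 Å at the transition state. The forecast of 2.14 Å for C8-C3 is 0.27 Å longer than the calculated value. C8-C3 at the transition state, 1.87 Å, and C8-C1, 1.87 Å, are about the same.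

Electrons are the remaining matter. The charges are IAO charges and the bond orders are of Wiberg's kind, in the IAO basis, at B3LYP-D3(BJ)/def2-SVP. For the migrating carbon, the calculation pairs a charge of 0.26 e on C8 at the reactant end of the path with a charge of 0.27 e on C8 at the transition state. The atom it leaves shows a charge of -0.03 e on C1 at the reactant end of the path beside a charge of 0.00 e on C1 at the transition state. The atom it joins shows a charge of -0.15 e on C3 at the reactant end of the path beside a charge of -0.15 e on C3 at the transition state.

The saddle point carries a bond order of 0.44 for C8-C3 and a bond order of 0.45 for C8-C1. In the ring, the saddle point shows a bond order of 1.24 for C1-C5 and a bond order of 1.44 for C4-C7. The ring also shows a bond order of 1.32 for C3-C4 and a bond order of 1.40 for C7-C5.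

How far have the two bonds come? C8-C3 has covered 45% of the way to its product bond order, and C8-C1 has covered 53% of the way to its product bond order. On average the two forming and breaking bonds stand at 49% of their change in bond order. Along the path the bonds change in one stage. The blind forecast that the transition state would be central holds: this is a central transition state.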